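`COC[C:3]#[N+:1][N-:2][C:5](C)=[CH2:8]`

Note to self, start with the substituents. A methoxymethyl group sits on C3, a methyl group sits on C5, and C8 is a bare methylene end with two hydrogens, in `COC[C:3]#[N+:1][N-:2][C:5](C)=[CH2:8]>>COC[C:3]1=[N:1][N:2]=[C:5](C)[CH2:8]1`. N1 and N2 carry no substituent at all: they form the middle of the chain, with the formal plus charge on N1 and the formal minus charge on N2. That makes a row of five atoms, C3, N1, N2, C5 and C8, and the two ends of the row are the atoms that meet.

Reading across the arrow: C3-C8 forms, and it is the one new bond in the drawing. Nothing breaks. C5-C8 drops to a single bond. N2-C5 rises to a double bond. C3-N1 is drawn triple on the left and double on the right. The product has a five-membered ring and carries no formal charges.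

As drawn, from left to right, this step is a 1,5-electrocyclisation of an N-vinyl nitrile imine.

The saddle point and the minima on both sides were optimised at B3LYP-D3(BJ)/def2-SVP, and every other level in these notes is a single point on those structures. What I want to pin down: how high is the saddle point above the open chain, what energy goes with the ring closure, and how far do those numbers differ from level to level? Unless the sentence names something else, read every energy as electronic energy at B3LYP-D3(BJ)/def2-SVP in the gas phase and every barrier as measured from the reactant at its lowest located minimum.

Barriers first. At the geometry's own level, the step has a 16.3 kcal/mol barrier above the reactant at its lowest located minimum, in electronic energy at B3LYP-D3(BJ)/def2-SVP in the gas phase. The first single point shows a 17.8 kcal/mol barrier above the reactant at its lowest located minimum, in electronic energy at B3LYP/def2-SVP//B3LYP-D3(BJ)/def2-SVP in the gas phase. The next one keeps the basis set and brings in a second functional, with a 16.2 kcal/mol barrier above the reactant at its lowest located minimum, in electronic energy at ωB97X-D/def2-SVP//B3LYP-D3(BJ)/def2-SVP in the gas phase. Another basis set under that second functional yields a 15.8 kcal/mol barrier above the reactant at its lowest located minimum, in electronic energy at ωB97X-D/def2-TZVP//B3LYP-D3(BJ)/def2-SVP in the gas phase. The final single point yields a 15.0 kcal/mol barrier above the reactant at its lowest located minimum, in electronic energy at ωB97X-D/6-311+G(d,p)//B3LYP-D3(BJ)/def2-SVP in the gas phase.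

Now the reaction energies. The closure of the ring carries a -39.9 kcal/mol reaction energy between the reactant and the product, each at its lowest located minimum, in electronic energy at B3LYP-D3(BJ)/def2-SVP in the gas phase. The single points on the same minima supply a -38.7 kcal/mol reaction energy between the reactant and the product, each at its lowest located minimum, in electronic energy at B3LYP/def2-SVP//B3LYP-D3(BJ)/def2-SVP in the gas phase and a -47.6 kcal/mol reaction energy between the reactant and the product, each at its lowest located minimum, in electronic energy at ωB97X-D/def2-SVP//B3LYP-D3(BJ)/def2-SVP in the gas phase. The remaining two supply a -48.1 kcal/mol reaction energy between the reactant and the product, each at its lowest located minimum, in electronic energy at ωB97X-D/def2-TZVP//B3LYP-D3(BJ)/def2-SVP in the gas phase and a -49.3 kcal/mol reaction energy between the reactant and the product, each at its lowest located minimum, in electronic energy at ωB97X-D/6-311+G(d,p)//B3LYP-D3(BJ)/def2-SVP in the gas phase.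

Back to the barrier, each level set against the geometry's own, in the same order. To begin with, going from B3LYP-D3(BJ)/def2-SVP to B3LYP/def2-SVP//B3LYP-D3(BJ)/def2-SVP, in electronic energy in the gas phase, raises the barrier, counted from the reactant at its lowest located minimum, by 1.5 kcal/mol. Keeping the basis set, going from B3LYP-D3(BJ)/def2-SVP to ωB97X-D/def2-SVP//B3LYP-D3(BJ)/def2-SVP, in electronic energy in the gas phase, moves the barrier, counted from the reactant at its lowest located minimum, by 0.1 kcal/mol: the two values count as about the same. Next, going from B3LYP-D3(BJ)/def2-SVP to ωB97X-D/def2-TZVP//B3LYP-D3(BJ)/def2-SVP, in electronic energy in the gas phase, moves the barrier, counted from the reactant at its lowest located minimum, by 0.5 kcal/mol: the two values count as about the same. Finally, going from B3LYP-D3(BJ)/def2-SVP to ωB97X-D/6-311+G(d,p)//B3LYP-D3(BJ)/def2-SVP, in electronic energy in the gas phase, lowers the barrier, counted from the reactant at its lowest located minimum, by 1.3 kcal/mol.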